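`[Cl:7][C:6][Cl:2].CC(=O)OCC(C)(C)[C:1]#[CH:5]`

Notes to self on this carbene step. C6 is a bare carbon with two chlorines on it, Cl7 and Cl2, and no other substituent. C5 is the terminal alkyne carbon and bears one hydrogen. C1, the other alkyne carbon, sits next to a quaternary carbon with two methyl groups and a methylene, and that methylene leads through oxygen to the ester group. The step as drawn: `[Cl:7][C:6][Cl:2].CC(=O)OCC(C)(C)[C:1]#[CH:5]>>CC(=O)OCC(C)(C)[C:1]1=[CH:5][C@@:6]1([Cl:7])[Cl:2]`.

The step drawn here, read from left to right, is an addition of a singlet carbene to an alkyne (a cyclopropene forms).

C6-C5 and C6-C1 are the two new bonds. The forecaster pictured C6 as an electrophile. The forecaster reasoned that attack at C5 should leave positive character on C1, which should carry it better with its alkyl substituent. It reasoned that C5 should also be easier to reach, with only a hydrogen on it. From both it concluded that C6-C5 would change before C6-C1. The forecaster reasoned that two sigma bonds replacing one pi bond should make the step strongly exothermic, so the transition state should lie early. The forecaster reasoned that an alkyne should be a weaker nucleophile than an alkene, but that the carbene should be very reactive. It guessed a figure for the barrier from that balance. The path should run from complex to product in one stage, with no intermediate or plateau on the way.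

Conventions before any number: energies are given in electronic energy at B3LYP-D3(BJ)/def2-SVP in the gas phase, unless something else is named, and a barrier is counted from the complex of the two partners. Charges are IAO charges and bond orders are Wiberg bond orders in the IAO basis.

Start with C6 against C5 and C1. 3% into the stretch of the path in which the bonds change, the electronic energy at B3LYP-D3(BJ)/def2-SVP in the gas phase stands at 1.3 kcal/mol above the complex of the two partners; C6-C5 is 2.87 Å long (bond order 0.09), C6-C1 is 2.67 Å long (0.07). The shape of the path next. The blind forecast that the path would run in one stage holds: the path runs in one stage.

Where does the transition state lie? The transition state comes at 37% of the stretch of the path in which the bonds change. The blind forecast that the transition state would be early holds: the two forming bonds have made 23% of their change in bond order at the transition state, on average: by that measure (under 40% early, over 60% late) it is early; where it lies on the way, in per cent of the stretch, is another measure.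

Do C6-C5 and C6-C1 change together or one after the other? C6-C1 and C6-C5 are about equally far along at the transition state. Taking the two bonds separately, C6-C5 is half changed at 56% of the stretch of the path in which the bonds change, and C6-C1 is half changed at 51% of that stretch. On the sequence, the blind forecast that C6-C5 would change before C6-C1 along the path stays open: the calculation does not settle it.

How high is the climb? It comes out as a 5.8 kcal/mol barrier in electronic energy above the complex of the two partners at ωB97M-V/def2-TZVP//B3LYP-D3(BJ)/def2-SVP in the gas phase. The path itself has a 2.8 kcal/mol barrier in electronic energy above the complex of the two partners at B3LYP-D3(BJ)/def2-SVP in the gas phase. The blind forecast of 9.0 kcal/mol for the barrier in electronic energy above the complex of the two partners at B3LYP-D3(BJ)/def2-SVP in the gas phase lies 6.2 kcal/mol over the calculated value.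

Once more to C6, C5 and C1. 97% into the stretch of the path in which the bonds change, the electronic energy at B3LYP-D3(BJ)/def2-SVP in the gas phase stands at 48.9 kcal/mol below the complex of the two partners; C6-C5 is 1.69 Å long (bond order 0.91), C6-C1 is 1.47 Å long (1.00). At 97% of that stretch the path is not yet at its end: the energy there lies 22.1 kcal/mol above the minimum at the product end of the path. For the whole path the calculation finds a reaction energy of -71.0 kcal/mol in electronic energy between the minima at the two ends of the path at B3LYP-D3(BJ)/def2-SVP in the gas phase.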